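`C/[N+:4]([CH2-:9])=[CH:3]/c1ccc(F)cc1.FC(F)(F)[C:7]#[CH:8]>>C[N:4]1[CH2:9][C:7](C(F)(F)F)=[CH:8][C@@H:3]1c1ccc(F)cc1`

`C/[N+:4]([CH2-:9])=[CH:3]/[C:2](C)=[O:10].FC(F)(F)[C:7]#[CH:8]>>C[N:4]1[CH2:9][C:7](C(F)(F)F)=[CH:8][C@@H:3]1[C:2](C)=[O:10]`

The pair shown is made of two reactions of a single class: from left to right as drawn, a 1,3-dipolar cycloaddition of an azomethine ylide to an alkyne each time.

The single change between the two structures is the group on C3: a 4-fluorophenyl ring in the 4-fluorophenyl member, an acetyl group in the acetyl member. On the left-hand side of each reaction stand two molecules. One is the azomethine ylide, an open chain of C3, N4 and C9, with C3 double-bonded to N4, a formal plus charge on N4 and a formal minus charge on the methylene end C9. The other is the alkyne, with a triple bond between C7 and C8 and a trifluoromethyl group on C7. On the right-hand side stands one neutral molecule, a five-membered ring of N4, C3, C8, C7 and C9. It has two bonds that the left-hand side lacks, C3-C8 and C9-C7. As drawn, no bond between these atoms is lost outright: C3-N4 drops to a single bond, and C8-C7 drops from a triple to a double bond. The changed group sits directly on C3, an atom whose bonds change, on both sides of each reaction. On the right-hand side, C3 is a ring carbon bound to N4 and C8. In the acetyl member, the carbonyl carbon C2 is the atom bound to C3, and it bears O10. In the 4-fluorophenyl member, the fluorine stands on the ring carbon opposite the one bound to C3.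

Two reaction energies within 1.0 kcal/mol of each other are too close to call; otherwise the more negative one is named as the lower; the reaction energies compared are electronic ones, for the gas phase; one definition serves both members: right-hand side less left-hand side, taken between the separate, relaxed molecules of the two sides; structures are not part of the comparison: reactants and products are those optimised at B3LYP-D3(BJ)/def2-SVP for both levels.

At M06-2X/def2-TZVP, -88.2 kcal/mol is computed as the reaction energy of the 4-fluorophenyl member, -74.2 kcal/mol as that of the acetyl member; the difference comes to 14.0 kcal/mol, and the lower value belongs to the 4-fluorophenyl member.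

The 4-fluorophenyl member has a reaction energy of -94.1 kcal/mol at ωB97M-V/def2-TZVP, the acetyl member one of -78.8 kcal/mol, so that the 4-fluorophenyl member lies 15.3 kcal/mol lower.

The difference, the acetyl member's reaction energy less the 4-fluorophenyl member's, is what a formal exchange would cost or give: the acetyl member's reaction forwards together with the 4-fluorophenyl member's backwards.

Putting ωB97M-V/def2-TZVP in place of M06-2X/def2-TZVP shifts the 4-fluorophenyl member's reaction energy by -5.9 kcal/mol and the acetyl member's by -4.6 kcal/mol; the difference between the two changes by 1.3 kcal/mol, from +14.0 kcal/mol to +15.3 kcal/mol.

In this class, where 545 pairs of 374 reactions are counted, this change of level shifts a reaction energy by 5.4 kcal/mol and the difference within a pair by 0.3 kcal/mol, median sizes; in eight pairs out of ten the difference changes by at most 0.9 kcal/mol; ranking is possible at M06-2X/def2-TZVP for 467 pairs: at ωB97M-V/def2-TZVP the ranking comes out the same in 461, opposite in none, too close to call in 6; this pair was itself counted.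

For a pair of the class that was not counted, take the difference as it stands at M06-2X/def2-TZVP and use that value at ωB97M-V/def2-TZVP: eight pairs out of ten stay within 0.9 kcal/mol; the ranking is kept in 461 of 467 ranked pairs; one reaction energy alone shifts by 5.4 kcal/mol in the median, at least double the 0.3 kcal/mol of a difference; whether either level is right in itself, these counts do not say.

Carried over unchanged, this pair's difference would be off by 1.3 kcal/mol, outside the 0.9 kcal/mol allowed; the 4-fluorophenyl member stays the lower member, at M06-2X/def2-TZVP and at ωB97M-V/def2-TZVP.

How often such an estimate holds was counted on some computed cases of the class; for further cases it may hold less often.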